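The bonds to make and break, going by `O=C/[CH:8]=[CH:6]/[CH2:9][N:2]=[N+:7]=[N-:5]>>O=C[C@H:8]([N:5]=[N+:7]=[N-:2])[CH:6]=[CH2:9]`: N5-C8 forms and N2-C9 breaks. The step drawn here, read from left to right, is a [3,3]-sigmatropic shift of an allylic azide (Winstein rearrangement).

Now the atoms one at a time, for when I come back to this. The reactant `[N-:5]=[N+:7]=[N:2][CH2:9]/[CH:6]=[CH:8]/C=O` is a chain with a formyl group at one end and an azide group at the other. Walking along it: the formyl carbon, then C8, C6, C9, N2, N7 and N5. C8 carries the formyl group and one hydrogen, and it is double-bonded to C6. C6 carries one hydrogen and is single-bonded to C9. The double bond between C8 and C6 is drawn trans, with the formyl group and C9 on opposite sides. C9 is a methylene carbon, and it holds the azide group through N2. In that azide, N2 is the nitrogen on carbon, N7 is the central atom with the formal plus charge, and N5 is the free end with the formal minus charge.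

The product `[CH2:9]=[CH:6][C@H:8](C=O)[N:5]=[N+:7]=[N-:2]` has the same atoms, connected differently. N5 is now the nitrogen on carbon, bonded to C8, while N2 is the free end and carries the formal minus charge. N7 stays in the middle with its plus charge. So the azide has swapped ends: the atom that was free is attached, and the atom that was attached is free. C8 now bears four different groups: a hydrogen, the formyl group, N5 and C6. It is drawn with a defined configuration. Along the carbon chain, C9-C6 rises to a double bond and C6-C8 drops to a single bond, which leaves C9 as a methylene end and C6 with its one hydrogen.

The bonds N5-N7 and N7-N2 are drawn double on both sides of the arrow. The formyl group stands on C8 throughout, and its carbon-oxygen double bond is drawn the same on both sides. At the carbons, then, the formyl group is the one substituent, on the carbon that takes up N5. C9, the carbon that gives up N2, carries hydrogens and C6.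

Counted from the minimum at the reactant end of the path, the energies are electronic, at B3LYP-D3(BJ)/def2-SVP in the gas phase; how far a bond has come is measured by the share made of its change in Wiberg bond order from end to end of the path. The barrier comes to 26.5 kcal/mol, the reaction energy to +4.9 kcal/mol. At the saddle point N5-C8 measures 2.10 Å (bond order 0.36) and N2-C9 measures 2.18 Å (bond order 0.31). At the saddle point the two forming and breaking bonds have come 53% of their way on the mean; its class, 47 steps computed alike, has a median of 53%, with eight of ten from 50% to 54%: this step lies at that median. Cut in two at their median reaction energy, +3.7 kcal/mol, these steps part so: the less uphill half has its saddle points at a median of 50%, the other half at 54%: in this class the bonds have come less far at the saddle points of the less uphill steps; this step is of the more uphill half. Its class beside two others computed alike, in the order of their median reaction energies; each gives that median and the median of how far the bonds have come at the saddle points: 95 steps of the kind a 1,5-electrocyclisation of a C-vinyl azomethine ylide: -40.9 kcal/mol, 31%; 202 steps of the kind a 1,3-dipolar cycloaddition of an azimine to an alkene: -29.3 kcal/mol, 39%; this step's own class, 47 steps: +3.7 kcal/mol, 53%. In 0 of every 100 steps of this step's class the bond that stands in N5-C8's place is further along at the saddle point than the one in N2-C9's, in 94 the other way round; in 6 the two are level or no call can be made; in this step N2-C9 is the further along. A next step of this step's class has 3 points to allow for around the class's median: eight of ten or more of its steps keep within that; less far the less uphill that next step is.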